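`C[O:4][C@H:1](O)[CH2:3][N:8](C)O`

Look first at the groups as drawn. C1 carries a hydroxyl group and the methoxy oxygen O4. Next to it sits the methylene carbon C3, which carries N8, and N8 bears a methyl group and a hydroxyl group. Here is the reaction: `C[O:4][C@H:1](O)[CH2:3][N:8](C)O>>C[O:4][CH2:3][C@H:1](O)[N:8](C)O`. You can read the change straight off it: C1-N8 and C3-O4 form, C1-O4 and C3-N8 break, so O4 and N8 trade places between C1 and C3. At the transition state the reacting atoms form a ring of four atoms.

What would you predict from the structures alone? The forecaster reasoned that partial loss of O4 from C1 would leave positive character on C1 and that the hydroxyl oxygen there would stabilise it. It reasoned that N8 should then swing toward C1 early, since its lone pair could bridge the two carbons with little penalty. O4 should lag, since it would be a harder bridging atom and C3 would have nothing to stabilise charge. So C1-N8 was expected to change before C3-N8. The forecaster pictured a path in two stages through one saddle, with nitrogen bridging and oxygen transferring afterward. The saddle was expected to stand central, with both groups in flight there. The forecaster judged that the exchange would be costly because both carbons would be partly pentacoordinate at the transition state, and it guessed a barrier softened by the nitrogen lone pair and the hydroxyl group.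

Now to the path. Energies are given in electronic energy at B3LYP-D3(BJ)/def2-SVP in the gas phase, unless something else is named, and a barrier is counted from the minimum at the reactant end of the path. By bond order is meant the Wiberg bond order in the IAO basis, by charge the IAO charge.

Keep your eye on C1-O4 and C3-N8: 26% into the stretch of the path in which the bonds change, the electronic energy at B3LYP-D3(BJ)/def2-SVP in the gas phase stands at 65.4 kcal/mol above the minimum at the reactant end of the path; C1-N8 is 2.54 Å long (bond order 0.03), C3-O4 is 2.08 Å long (0.13), C1-O4 is 1.92 Å long (0.55), C3-N8 is 1.84 Å long (0.73).

Where does the transition state lie? The transition state lies at 46% of the stretch of the path in which the bonds change. The blind forecast that the transition state would be central holds: the four forming and breaking bonds have made 51% of their change in bond order at the transition state, on average: by that measure (under 40% early, over 60% late) it is central; where it lies on the way, in per cent of the stretch, is another measure.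

How high is it? The calculation arrives at a barrier of 94.4 kcal/mol in electronic energy above the minimum at the reactant end of the path at ωB97M-V/def2-TZVP//B3LYP-D3(BJ)/def2-SVP in the gas phase. Beside it stands the path's own figure, a barrier of 86.2 kcal/mol in electronic energy above the minimum at the reactant end of the path at B3LYP-D3(BJ)/def2-SVP in the gas phase. On the height, the blind forecast of 50.0 kcal/mol for the barrier in electronic energy above the minimum at the reactant end of the path at B3LYP-D3(BJ)/def2-SVP in the gas phase was 36.2 kcal/mol too low.

Do the bonds change at one moment or one after the other? Along the path C1-O4 changes before C1-N8, and along the path C3-O4 lags behind C1-O4. Now take the two bonds of N8. C3-N8 is half changed at 38% of the stretch of the path in which the bonds change, and C1-N8 is half changed at 69% of that stretch. Concerning the sequence, the blind forecast that C1-N8 would change before C3-N8 along the path does not hold: along the path C1-N8 lags behind C3-N8. The forecast that the path would run in two stages does not hold: the path has a single stage.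

Now turn to C1-N8 and C3-O4: 98% into the stretch of the path in which the bonds change, the electronic energy at B3LYP-D3(BJ)/def2-SVP in the gas phase stands at 22.9 kcal/mol above the minimum at the reactant end of the path; C1-N8 is 1.80 Å long (bond order 0.80), C3-O4 is 1.40 Å long (0.96), C1-O4 is 2.41 Å long (0.03), C3-N8 is 2.41 Å long (0.02). The forecast that O4 would lag behind N8 does not hold: here, as at the earlier point, C3-O4 is further formed than C1-N8.

The point at 98% of that stretch is not the path's end: its energy stands 21.9 kcal/mol above the minimum at the product end of the path. The calculation gives a 1.0 kcal/mol reaction energy in electronic energy between the minima at the two ends of the path at B3LYP-D3(BJ)/def2-SVP in the gas phase.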